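At the reactant end of the path the ring of `O=[N+]([O-])c1ccc(-[c:8]2[o:6][c:1](=O)[n:4](C3CC3)[n:9]2)cc1` is whole. Its five atoms run C8, O6, C1, N4, N9 and back to C8, so the ring holds one oxygen, two nitrogens and two carbons. C1 carries the exocyclic oxygen of a carbonyl group, N4 carries the cyclopropyl group, and C8 carries the nitrophenyl group, whose nitro group stands para to the ring. N9 bears no substituent and is joined to C8 and N4.

The step under discussion is drawn as `O=[N+]([O-])c1ccc(-[c:8]2[o:6][c:1](=O)[n:4](C3CC3)[n:9]2)cc1>>O=[C:1]=[O:6].O=[N+]([O-])c1ccc([C:8]#[N+:9][N-:4]C2CC2)cc1`. As drawn, from left to right, this step is a loss of carbon dioxide from a 1,3,4-oxadiazol-2(3H)-one to a nitrile imine. Read from the drawing, two ring bonds break, C8-O6 and N4-C1. C1 and O6 leave with the exocyclic oxygen as carbon dioxide, in which C1-O6 rises to a double bond. The other fragment keeps C8, N9 and N4 in one chain, with C8-N9 drawn as a triple bond, a formal positive charge on N9 and a formal negative charge on N4. The cyclopropyl and nitrophenyl groups are drawn alike on both sides.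

What the drawing leaves open concerns the path between these two ends, and the discussion keeps to what the calculation on this one step shows. In this discussion, unless something else is named, an energy here is an electronic energy at B3LYP-D3(BJ)/def2-SVP in the gas phase and a barrier is counted from the minimum at the reactant end of the path. Likewise, bond orders are Wiberg bond orders in the IAO basis and charges are IAO charges.

Two bonds are followed along the path, C8-O6 and N4-C1. Where does the transition state lie? The transition state is reached at 55% of the stretch of the path in which the bonds change. The atoms to look at on arrival there are C8 and O6, then N4 and C1. Once 55% of the stretch of the path in which the bonds change lies behind, the electronic energy at B3LYP-D3(BJ)/def2-SVP in the gas phase has come to 55.9 kcal/mol above the minimum at the reactant end of the path; C8-O6 measures 2.43 Å (bond order 0.13), N4-C1 measures 1.71 Å (0.56).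

How high is the climb? The climb appears as a barrier that comes to 55.9 kcal/mol above the minimum at the reactant end of the path, in electronic energy at B3LYP-D3(BJ)/def2-SVP in the gas phase. Beside it stands a barrier that comes to 63.2 kcal/mol above the minimum at the reactant end of the path, in electronic energy at ωB97M-V/def2-TZVP//B3LYP-D3(BJ)/def2-SVP in the gas phase.

How do the two breaking bonds stand against each other at the saddle point? At the transition state, C8-O6 is further along than N4-C1. At the transition state the two breaking bonds stand, on average, at 69% of their change in bond order; under 40% counts as early and over 60% as late, so it is late; the per cent of the stretch measures something else, the place on the way.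

Do C8-O6 and N4-C1 break together or one after the other? Along the path N4-C1 lags behind C8-O6. C8-O6 is half changed at 29% of the stretch of the path in which the bonds change, and N4-C1 is half changed at 54% of that stretch. The path has a single stage.

Further on, the bonds to look at are again C8-O6 and N4-C1. Once 99% of the stretch of the path in which the bonds change lies behind, the electronic energy at B3LYP-D3(BJ)/def2-SVP in the gas phase has come to 48.1 kcal/mol above the minimum at the reactant end of the path; C8-O6 measures 2.88 Å (bond order 0.01), N4-C1 measures 2.23 Å (0.13). From the point at 99% of that stretch the energy has 7.2 kcal/mol yet to fall to the minimum at the product end of the path. For the step as a whole, the calculation gives a reaction energy that comes to 40.9 kcal/mol between the minima at the two ends of the path, in electronic energy at B3LYP-D3(BJ)/def2-SVP in the gas phase.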